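In `O=c1o[cH:4][cH:8][cH:7][c:5]1C(F)(F)F.O=[N+]([O-])c1ccc([C:1]#[CH:6])cc1>>O=C1O[C@H:4]2[CH:8]=[CH:7][C@:5]1(C(F)(F)F)[C:1](c1ccc([N+](=O)[O-])cc1)=[CH:6]2`, the trifluoromethyl group sits on C5 of the pyrone, beside the ring carbonyl carbon, and the ring oxygen sits on C4, which carries one hydrogen. On the alkyne, C1 bears a para-nitrophenyl group and C6 a hydrogen.

As drawn, from left to right, this step is a Diels-Alder reaction of a 2-pyrone with an alkyne.

What are the molecules on each side? The first reactant, `O=c1occcc1C(F)(F)F`, is a six-membered ring of five carbons and one oxygen, a cyclic ester with its carbonyl carbon in the ring. The second reactant, `C#Cc1ccc([N+](=O)[O-])cc1`, is a terminal alkyne on a benzene ring. The product, `O=C1O[C@H]2C=C[C@]1(C(F)(F)F)C(c1ccc([N+](=O)[O-])cc1)=C2`, is one bicyclic molecule that holds the atoms of both.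

Which bonds are new, and which are gone? Two bonds form: C5-C1 and C4-C6. No bond breaks.

Which drawn bonds change their order? Written with alternating bonds, the pyrone has double bonds at C5-C7 and C8-C4, with the single bond C7-C8 between them. C5-C7 drops to a single bond, C8-C4 drops to a single bond, and C7-C8 rises to a double bond. The triple bond C1-C6 becomes a double bond.

What surrounds the reacting atoms in the product? C5 binds the trifluoromethyl group, the carbonyl carbon, C7 and C1. C4 binds the ring oxygen, C8, C6 and its hydrogen. These two atoms are the bridgeheads, and three bridges of two atoms each join them: C7 and C8, C1 and C6, the carbonyl carbon and the ring oxygen. Both bridgeheads are stereocentres as drawn.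

By reaction energy is meant the difference between the separate, relaxed molecules of the two sides; electronic energies in the gas phase are used throughout; the geometries come from B3LYP-D3(BJ)/def2-SVP and stay the same at both levels.

For this step the calculation gives a reaction energy of -33.6 kcal/mol at B3LYP-D3(BJ)/def2-SVP and of -36.2 kcal/mol at ωB97M-V/def2-TZVP: the reaction energy shifts by -2.6 kcal/mol.

Over 389 counted steps of this class, the shift has a median of -2.1 kcal/mol, eight of ten from -3.2 kcal/mol to -1.2 kcal/mol; this step is among those counted and lies inside that span.

Given a further step of the class, the class's rule gives its reaction energy at ωB97M-V/def2-TZVP as the one at B3LYP-D3(BJ)/def2-SVP less 2.1 kcal/mol, usually to within 1.1 kcal/mol, as far as that span reaches from the median; the margin is on the shift between the two levels alone, not on how accurate either level is.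

Applied to this step, the rule turns -33.6 kcal/mol into -35.7 kcal/mol (less 2.1 kcal/mol), where ωB97M-V/def2-TZVP gives -36.2 kcal/mol, 0.5 kcal/mol away, inside the margin.

How often such an estimate holds was counted on some computed cases of the class; for further cases it may hold less often.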